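`O=[C:1]=[C:7](Cl)Cl.CCOC(=O)[C:4]#[CH:5]`

Two bonds have to be made, C7-C5 and C1-C4, in the reaction `O=[C:1]=[C:7](Cl)Cl.CCOC(=O)[C:4]#[CH:5]>>CCOC(=O)[C:4]1=[CH:5][C:7](Cl)(Cl)[C:1]1=O`. As drawn, from left to right, this step is a [2+2] cycloaddition of a ketene with an alkyne to a cyclobutenone. In the ketene, C1 is the central carbon, double-bonded to oxygen on one side and to C7 on the other, and it bears no further substituent. C7, the other ketene carbon, bears two chlorine atoms. In the alkyne, a triple bond joins C4 and C5. C4 bears the ethyl ester group, attached through the ester's carbonyl carbon, and C5 is the terminal carbon with one hydrogen. The labels pair the ends of the two molecules crosswise: C7, with its two chlorines, bonds to C5, the carbon with the hydrogen, and C1 bonds to C4, the carbon with the ester. C7-C1 drops to a single bond. C4-C5 drops to a double bond. What is new in the product is a four-membered ring of carbon atoms: C1 is now a ring ketone carbon, C7 a saturated ring carbon with both chlorines, and C4 and C5 are the two ends of the ring's double bond. In this class two molecules meet at the saddle point; its barriers here are measured from the separated molecules, at B3LYP-D3(BJ)/def2-SVP, on that level's own geometries and harmonic frequencies, each gas ideal at 1 atm, 298.15 K. Three terms lead from the electronic barrier to the free energy of activation: zero-point energy, thermal enthalpy, and minus the temperature times the entropy, each as a change. In electronic energy the barrier is 14.8 kcal/mol, in free energy 26.0 kcal/mol: this step's correction comes to +11.2 kcal/mol. By itself the entropy term is +11.6 kcal/mol: two molecules that moved freely are one unit at the saddle point, and that motion is now vibration. Four in five of 102 counted steps of the class show a correction from +10.4 kcal/mol to +14.0 kcal/mol, median +12.4 kcal/mol; this step's correction lies inside that range. Adding 12.4 kcal/mol to the electronic barrier of each of these steps gave the one in free energy to within 2.0 kcal/mol in at least four cases in five: the margin to keep. For this step the sum is 27.2 kcal/mol, the computed barrier 26.0 kcal/mol: a gap of 1.2 kcal/mol, inside the margin.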